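`CCC[C:2]#[N+:3][S-:9].c1ccc([C:4]#[CH:6])nc1>>CCC[c:2]1[n:3][s:9][cH:6][c:4]1-c1ccccn1`

`CCC[C:2]#[N+:3][S-:9].FC(F)(F)[C:4]#[CH:6]>>CCC[c:2]1[n:3][s:9][cH:6][c:4]1C(F)(F)F`

The two reactions drawn here belong to one class: read from left to right, each is a 1,3-dipolar cycloaddition of a nitrile sulfide to an alkyne.

The same nitrile sulfide goes into both the 2-pyridyl member and the trifluoromethyl member: a propyl chain on C2, a triple bond from C2 to N3, and S9 bonded to N3, with a formal plus charge on N3 and a formal minus charge on S9. Each partner is a terminal alkyne, with a triple bond between C4 and C6 and a hydrogen on C6. In both members two bonds form: C2-C4 and S9-C6. No bond breaks, and the C2-N3 and C4-C6 triple bonds end up as ring bonds in the product. The one group that changes sits on C4, an atom that gains a bond. The 2-pyridyl group is a six-membered ring with one nitrogen, attached through the carbon next to that nitrogen. The trifluoromethyl group is a single carbon carrying three fluorines. Each product is a five-membered ring of three carbons, one nitrogen and one sulfur. Going round it, C2 is bonded to N3, N3 to S9, S9 to C6, C6 to C4, and C4 back to C2. The propyl chain stays on C2, the changed group on C4 and the hydrogen on C6.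

At 1.0 kcal/mol or less a gap counts as too close to call; the two barriers have the same kind of zero: the separated molecules; every barrier below is an electronic energy in the gas phase; the energies at both levels rest on the geometries optimised at B3LYP-D3(BJ)/def2-SVP.

The 2-pyridyl member comes to a barrier of 9.4 kcal/mol at M06-2X/def2-TZVP, the trifluoromethyl member to one of 7.0 kcal/mol; between the two lies a gap of 2.4 kcal/mol, the trifluoromethyl member being the lower.

For the 2-pyridyl member the barrier at ωB97M-V/def2-TZVP is 7.6 kcal/mol, for the trifluoromethyl member it is 5.7 kcal/mol, a gap of 1.9 kcal/mol with the trifluoromethyl member as the lower.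

Between M06-2X/def2-TZVP and ωB97M-V/def2-TZVP the two barriers move by -1.8 kcal/mol (the 2-pyridyl member) and -1.3 kcal/mol (the trifluoromethyl member); the trifluoromethyl member's barrier less the 2-pyridyl member's makes a gap of -2.4 kcal/mol before the change and of -1.9 kcal/mol after, a move of 0.5 kcal/mol.

Among 363 counted pairs that 281 reactions of the class form, a barrier's move has a median size of 1.9 kcal/mol, a gap's move one of 0.1 kcal/mol, and eight of ten gaps move by no more than 0.4 kcal/mol; 131 of the pairs have a gap that is called at M06-2X/def2-TZVP: at ωB97M-V/def2-TZVP the order is kept in 108 of these, turned round in none and too close to call in 23; the count takes in this pair too.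

As for a further pair of this class, the gap at M06-2X/def2-TZVP stands for the gap at ωB97M-V/def2-TZVP, give or take 0.4 kcal/mol in eight cases of ten; against a gap's 0.1 kcal/mol, a barrier's own median move is 1.9 kcal/mol: twice as much or more; how true either level is lies outside these numbers.

This pair's own move of the gap, 0.5 kcal/mol, lies beyond the 0.4 kcal/mol that covers eight cases of ten; the pair's order holds: the trifluoromethyl member has the lower barrier at M06-2X/def2-TZVP and at ωB97M-V/def2-TZVP.

How often such an estimate holds was counted on some computed cases of the class; for further cases it may hold less often.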